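As drawn in `C/[CH:9]=[C:2](\[OH:8])[CH2:4]C#N>>[H]/[O+:8]=[C-:2]\[CH:9](C)[CH2:4]C#N`, the reacting atoms of the enol carry a hydroxyl oxygen, O8, on C2, a methyl group and one hydrogen on C9, and a cyano group and two hydrogens on C4. This step is classed by the bonds that change in it: a carbon-carbon bond forms, a carbon-carbon bond breaks, a carbon-oxygen single bond becomes a double bond and a carbon-carbon double bond becomes a single bond; the other members are steps that start from one molecule, taken from a public data set and computed anew, that share this pattern. The sorting looks at the changing bonds and at which of them share an atom, at nothing beyond in the molecule; the members hold up to 10 non-hydrogen atoms. The reactant is an open chain: C9 and C2 share the double bond, and C2 also holds the methylene carbon C4, whose cyano group ends the chain. The bond that breaks is C4-C2 and the bond that forms is C4-C9, so the carbon bearing the cyano group is bonded to C2 on the left of the arrow and to C9 on the right. At the saddle point C2, C4 and C9 form a three-membered ring, and O8 lies outside it. C2-O8 rises to a double bond and C2-C9 drops to a single bond. In the product, C9 is a saturated carbon bearing the methyl group, one hydrogen, C4 and C2. C2 has two neighbours, C9 and O8, and is drawn with a formal negative charge, while O8, bearing one hydrogen, carries the formal positive charge. One level throughout, B3LYP-D3(BJ)/def2-SVP, gas phase, geometries and harmonic frequencies included; in this class one molecule passes through the saddle point; each barrier is taken from the minimum at the reactant end of the path. No vibration is ever at rest; what all of them keep at absolute zero is the zero-point energy, and its change enters the barrier. -2.2 kcal/mol: that is the correction of this step, whose barrier is 83.8 kcal/mol in electronic energy and 81.6 kcal/mol with zero-point energy. -1.9 kcal/mol is the median correction over 65 of the class's steps, and -2.5 kcal/mol to -1.4 kcal/mol holds four in five of them; the step told here lies inside that range. Taking 1.9 kcal/mol off the electronic barrier of each of these steps gave the one with zero-point energy to within 0.6 kcal/mol in at least four cases in five: the margin to keep. Checked on this step itself: 81.9 kcal/mol from the rule, 81.6 kcal/mol from the calculation, a distance of 0.3 kcal/mol, inside the margin.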